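Look at `CC(C)[C:6]([S:9][CH2:1][CH:7]=[CH2:8])=[CH2:4]` before anything else. What sits on the reacting atoms? C6 carries an isopropyl group, the methylene end C4 by a double bond, and the sulfur S9. S9 is tied through C1 to an allyl group that runs on over C7 to the terminal C8. Now look at `CC(C)[C:6](=[S:9])[CH2:4][CH2:8][CH:7]=[CH2:1]`. S9-C1 breaks and C4-C8 forms. C6-S9 rises to a double bond while C4-C6 drops to a single bond. C1-C7 rises to a double bond while C7-C8 drops to a single bond. At the saddle point the reacting atoms form a ring of six atoms, in the boat shape.

How high would you put this without a computer? The forecaster reasoned that the bond from sulfur to the allyl carbon is long and weak, so that its breaking should cost less than in the oxygen analogue. It thought that the boat arrangement should lie some way above a chair alternative, and that the isopropyl group would change this little. For the energy of the reaction, the forecaster argued that the new carbon-sulfur double bond would be a poor one with weak overlap, so that the payoff should be small. It expected a little help from the isopropyl group on the thioketone carbon and from the terminal alkene of the product.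

Before you take down any energy, fix the convention: unless something else is named, an energy here is an electronic energy at ωB97M-V/def2-TZVP on geometries from B3LYP-D3(BJ)/def2-SVP in the gas phase, and a barrier is counted from the reactant at its lowest located minimum. For this boat saddle point the calculation gives a 31.6 kcal/mol barrier in electronic energy above the reactant at its lowest located minimum at ωB97M-V/def2-TZVP//B3LYP-D3(BJ)/def2-SVP in the gas phase. On the height of the climb, the blind forecast of 31.0 kcal/mol for the barrier in electronic energy above the reactant at its lowest located minimum at ωB97M-V/def2-TZVP//B3LYP-D3(BJ)/def2-SVP in the gas phase was 0.6 kcal/mol too low, which counts as a hit. The two sides of the reaction are separated by a reaction energy of -4.6 kcal/mol in electronic energy between the separate, relaxed molecules of the two sides at ωB97M-V/def2-TZVP//B3LYP-D3(BJ)/def2-SVP in the gas phase. The blind forecast of -4.0 kcal/mol for the reaction energy in electronic energy between the separate, relaxed molecules of the two sides at ωB97M-V/def2-TZVP//B3LYP-D3(BJ)/def2-SVP in the gas phase was 0.6 kcal/mol too high, which counts as a hit.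

Is that the one number you can quote for this saddle point? Change the starting point of the count, and you find a 31.7 kcal/mol barrier in electronic energy above the minimum at the reactant end of the path at ωB97M-V/def2-TZVP//B3LYP-D3(BJ)/def2-SVP in the gas phase.

Now keep the geometries and change the level. Side by side, the barrier in electronic energy above the reactant at its lowest located minimum in the gas phase, always with the saddle point and the minima on both sides as optimised at B3LYP-D3(BJ)/def2-SVP, comes to 23.3 kcal/mol at B3LYP-D3(BJ)/def2-SVP, 24.6 kcal/mol at B3LYP-D3(BJ)/def2-TZVP, 28.5 kcal/mol at M06-2X/6-311+G(d,p), 31.5 kcal/mol at ωB97X-D/def2-TZVP and 31.6 kcal/mol at ωB97M-V/def2-TZVP. You can also state each as a shift against the geometry's own level. With the same functional and another basis, set against B3LYP-D3(BJ)/def2-SVP, B3LYP-D3(BJ)/def2-TZVP//B3LYP-D3(BJ)/def2-SVP raises the barrier, counted from the reactant at its lowest located minimum, by 1.4 kcal/mol, both in electronic energy in the gas phase. Next, set against B3LYP-D3(BJ)/def2-SVP, M06-2X/6-311+G(d,p)//B3LYP-D3(BJ)/def2-SVP raises the barrier, counted from the reactant at its lowest located minimum, by 5.2 kcal/mol, both in electronic energy in the gas phase. Then, set against B3LYP-D3(BJ)/def2-SVP, ωB97X-D/def2-TZVP//B3LYP-D3(BJ)/def2-SVP raises the barrier, counted from the reactant at its lowest located minimum, by 8.2 kcal/mol, both in electronic energy in the gas phase.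

What does a surrounding medium do? For acetonitrile, going from the gas phase to the SMD (solvation model based on density) continuum model of acetonitrile at B3LYP-D3(BJ)/def2-SVP, in electronic energy, moves the barrier, counted from the reactant at its lowest located minimum, by 0.7 kcal/mol, which counts as about the same. For toluene, going from the gas phase to the SMD (solvation model based on density) continuum model of toluene at B3LYP-D3(BJ)/def2-SVP, in electronic energy, moves the barrier, counted from the reactant at its lowest located minimum, by 0.6 kcal/mol, which counts as about the same.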